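`C[C@H:8]1[CH:4]=[C:6](C2OCCO2)[O:9]1`

O9-C8 has to break, and O9-C6, C4-C8 and C6-C4 have to change their order, in `C[C@H:8]1[CH:4]=[C:6](C2OCCO2)[O:9]1>>C/[CH:8]=[CH:4]/[C:6](C1OCCO1)=[O:9]`. Read off the drawing, O9-C8 breaks, so the four-membered ring of O9, C8, C4 and C6 opens. O9-C6 rises to a double bond and becomes the carbonyl group at C6. C4-C8 rises to a double bond, and C6-C4, the double bond of the ring, drops to a single bond. C8 carries the methyl group on both sides and is a stereocentre only on the left. C6 carries, on both sides, a five-membered ring with two oxygen atoms, and none of the bonds of that ring changes. In the drawn product, the methyl group and C6 stand trans across C4-C8.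

As drawn, from left to right, this step is a four-electron ring opening of a 2H-oxete.

The saddle point and the minima on both sides were optimised at B3LYP-D3(BJ)/def2-SVP, and each other level here is a single point on those geometries. How high is the saddle point above the reactant at the geometry's own level? What do the other levels give on the same geometries? And what reaction energy belongs to each level?

Unless something else is named, an energy here is an electronic energy at B3LYP-D3(BJ)/def2-SVP in the gas phase, and a barrier is counted from the reactant at its lowest located minimum. The optimised structures give a 22.6 kcal/mol barrier in electronic energy above the reactant at its lowest located minimum at B3LYP-D3(BJ)/def2-SVP in the gas phase. With the basis set exchanged, single points on the same geometries give a 22.2 kcal/mol barrier in electronic energy above the reactant at its lowest located minimum at B3LYP-D3(BJ)/6-31G(d)//B3LYP-D3(BJ)/def2-SVP in the gas phase. The remaining level, again on those geometries, gives a 25.5 kcal/mol barrier in electronic energy above the reactant at its lowest located minimum at ωB97M-V/def2-TZVP//B3LYP-D3(BJ)/def2-SVP in the gas phase.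

Now the reaction energies. The geometry's own level gives a -27.4 kcal/mol reaction energy in electronic energy between the separate, relaxed molecules of the two sides at B3LYP-D3(BJ)/def2-SVP in the gas phase. With the basis set exchanged, single points on the same geometries give a -27.6 kcal/mol reaction energy in electronic energy between the separate, relaxed molecules of the two sides at B3LYP-D3(BJ)/6-31G(d)//B3LYP-D3(BJ)/def2-SVP in the gas phase. The remaining level, again on those geometries, gives a -23.7 kcal/mol reaction energy in electronic energy between the separate, relaxed molecules of the two sides at ωB97M-V/def2-TZVP//B3LYP-D3(BJ)/def2-SVP in the gas phase.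

Last come the shifts of the barrier against the geometry's own level. Going from B3LYP-D3(BJ)/def2-SVP to B3LYP-D3(BJ)/6-31G(d)//B3LYP-D3(BJ)/def2-SVP, in electronic energy in the gas phase, moves the barrier, counted from the reactant at its lowest located minimum, by 0.4 kcal/mol, which counts as about the same. Going from B3LYP-D3(BJ)/def2-SVP to ωB97M-V/def2-TZVP//B3LYP-D3(BJ)/def2-SVP, in electronic energy in the gas phase, raises the barrier, counted from the reactant at its lowest located minimum, by 2.9 kcal/mol.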